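The bonds at stake in `C1CCC(/[CH:4]=[CH:8]/[CH2:6][SiH3:3])C1>>C1CCC([C@@H:4]([SiH3:3])[CH:8]=[CH2:6])C1` are Si3-C4, which forms, and Si3-C6, which breaks. The step drawn here, read from left to right, is a 1,3-silyl shift of an allylsilane.

The silyl group starts on the methylene carbon C6 and ends on C4, the carbon that carries the ring. The double bond moves the other way along the three-carbon chain: C6-C8 rises to a double bond, and C8-C4 drops to a single bond. C8 sits in the middle of that chain and carries one hydrogen. The ring on C4 keeps all its bonds, and C4 becomes a stereocentre in the product as drawn. The two bonds to silicon in the drawn molecules come out with Si3-C6 at 1.90 Å at the reactant end of the path and Si3-C4 at 1.91 Å at the product end of the path.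

Where does silicon stand on its way across the chain? The optimised saddle point has 2.31 Å for Si3-C4 and 2.33 Å for Si3-C6 at the transition state. What motion carries it there? The structure has a single imaginary frequency of 436i cm-1. Of the stretching of the two forming and breaking bonds in the imaginary mode, Si3-C4 makes up 42%.

To follow the bonds, the charges are IAO charges and the bond orders are of Wiberg's kind, in the IAO basis, at B3LYP-D3(BJ)/def2-SVP. How far has each bond to silicon come? The saddle point carries a bond order of 0.27 for Si3-C4 at the transition state and a bond order of 0.27 for Si3-C6. Si3-C4 has covered 28% of the way to its product bond order, and Si3-C6 has covered 73% of the way to its product bond order. At the transition state, Si3-C4 is less advanced than Si3-C6. And the carbon chain between the two ends? It shows a bond order of 1.28 for C6-C8 at the transition state and a bond order of 1.28 for C8-C4.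

Where between reactant and product does this structure lie? The saddle point is central, and the path runs in one stage.

Does silicon cross the chain with its charge unchanged? The calculation places 0.63 e on Si3 at the reactant end of the path and 0.74 e on Si3 at the transition state. The carbon it leaves has -0.51 e on C6 at the reactant end of the path and -0.45 e on C6 at the transition state. The carbon it reaches has -0.14 e on C4 at the reactant end of the path and -0.27 e on C4 at the transition state.

How high is the climb to this saddle point? For the energies, unless something else is named, an energy here is an electronic energy at ωB97M-V/def2-TZVP on geometries from B3LYP-D3(BJ)/def2-SVP in the gas phase, and a barrier is counted from the reactant at its lowest located minimum. The shift costs a barrier of 48.8 kcal/mol in electronic energy above the reactant at its lowest located minimum at ωB97M-V/def2-TZVP//B3LYP-D3(BJ)/def2-SVP in the gas phase.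

Where does the step end? Reactant and product are related by a 3.1 kcal/mol reaction energy in electronic energy between the separate, relaxed molecules of the two sides at ωB97M-V/def2-TZVP//B3LYP-D3(BJ)/def2-SVP in the gas phase.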